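On seeing the structures, the forecaster thought of a shift of a carbon group from carbon to oxygen. The reactant is `C=C(N)C(N)C(C)=O` and the product is `C=C(N)O/C(C)=C/N`; with the reacting atoms labelled, the step reads `C=[C:4](N)[CH:1](N)[C:8](C)=[O:7]>>C=[C:4](N)[O:7]/[C:8](C)=[CH:1]/N`. What the drawings require can be said at once. C4, the carbon that carries an amino group and a terminal methylene, is bonded to C1 in the reactant and to O7 in the product. The C4-C1 bond breaks, and the C4-O7 bond forms. Between them lies C8, which bears the methyl group. The C8-O7 bond drops to a single bond, and the C8-C1 bond rises to a double bond. The reacting atoms C4, C1, C8 and O7 form a ring of four atoms at the transition state.

From this starting point the forecaster reasoned that a migration of this kind across a three-atom fragment would be electronically unfavourable. It reasoned that the migrating carbon would carry positive charge while passing over the fragment made of C1, C8 and O7. In the forecaster's view the amino group on C4 would stabilise that positive charge. The amino group on C1 and the carbonyl group were thought to stabilise negative charge in the three-atom fragment, mistakenly in the case of the amino group, which is a π donor. The forecaster expected these groups to bring the barrier below that of a plain hydrocarbon, yet it expected the barrier to remain high because the pathway is disfavoured.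

On the energy balance, the forecaster argued that the exchange of a carbon-oxygen double bond and a carbon-carbon single bond for a carbon-oxygen single bond and a carbon-carbon double bond would cost energy. The forecaster inferred that a step of this sort should have a late transition state. It also reasoned that a good deal of bond breaking would be needed before the new bond to oxygen could become strong. The old carbon-carbon bond was therefore expected to be substantially stretched, and the new carbon-oxygen bond was expected to be fairly short already.

The discussion now turns to the calculation, and geometry comes before energy. The migrating carbon starts from a C4-C1 distance of 1.54 Å at the reactant end of the path. At the optimised saddle point the same pair of atoms shows a C4-C1 distance of 2.24 Å at the transition state. The forecast of 2.10 Å for C4-C1 was 0.14 Å too short, which counts as a hit. The partner contact, from the migrating carbon to oxygen, is found with a C4-O7 distance of 1.97 Å, and it ends at a C4-O7 distance of 1.37 Å at the product end of the path. For this contact, the blind forecast of 1.85 Å for C4-O7 at the transition state was 0.12 Å too short, which counts as a hit.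

Distances say where the atoms are; how much bonding they share is a separate question and needs a definition. Throughout what follows, the charges are IAO charges and the bond orders are of Wiberg's kind, in the IAO basis, at B3LYP-D3(BJ)/def2-SVP. By this measure the saddle point has C4-C1 with a bond order of 0.32 at the transition state and C4-O7 with a bond order of 0.37. The two bonds of the three-atom fragment appear as C8-C1 with a bond order of 1.25 and C8-O7 with a bond order of 1.48. Expressed as progress, C4-C1 has made 66% of its change in bond order, while C4-O7 has made 36% of its change in bond order. In the same terms, C4-C1 is further along than C4-O7 at the transition state, and the analysis assigns a synchronicity of 0.70 at the transition state. As to the course of the step, the path has a single stage. Averaged over the pair, the two forming and breaking bonds have made 51% of their change in bond order on average at the transition state. Concerning the position of the saddle point, the blind forecast that the transition state would be late does not hold: this is a central transition state.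

The charges can be followed atom by atom. The analysis finds C4 with a charge of 0.11 e at the reactant end of the path and C4 with a charge of 0.21 e at the transition state. Its former partner appears as C1 with a charge of -0.04 e at the reactant end of the path and C1 with a charge of -0.20 e at the transition state. Oxygen is assigned O7 with a charge of -0.40 e at the reactant end of the path and O7 with a charge of -0.42 e at the transition state.

What remains is the energy, and a convention has to be fixed: unless something else is named, an energy here is an electronic energy at ωB97M-V/def2-TZVP on geometries from B3LYP-D3(BJ)/def2-SVP in the gas phase, and a barrier is counted from the minimum at the reactant end of the path. The two ends of the path are separated by a reaction energy in electronic energy between the minima at the two ends of the path at ωB97M-V/def2-TZVP//B3LYP-D3(BJ)/def2-SVP in the gas phase that comes to 19.7 kcal/mol. The climb to the four-membered saddle point comes out as a barrier of 89.6 kcal/mol in electronic energy above the minimum at the reactant end of the path at ωB97M-V/def2-TZVP//B3LYP-D3(BJ)/def2-SVP in the gas phase. The blind forecast of 44.0 kcal/mol for the barrier in electronic energy above the minimum at the reactant end of the path at ωB97M-V/def2-TZVP//B3LYP-D3(BJ)/def2-SVP in the gas phase was 45.6 kcal/mol too low.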